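The bonds to make and break, read off `C/[N:1]=[N+:2](\C)[N-:5]C(=O)C(F)(F)F.CC[C:3]#[CH:7]>>CC[C:3]1=[CH:7][N:5](C(=O)C(F)(F)F)[N:2](C)[N:1]1C`: N1-C3 forms, N5-C7 forms, and nothing breaks outright. In the same event N1-N2 drops to a single bond and C3-C7 drops to a double bond.

Now the two molecules. The first is a chain of three nitrogens, N1, N2 and N5, with N2 in the middle. N1 is an end atom, double-bonded to N2, and carries a methyl group. N2 carries the second methyl group and the formal positive charge. N5, the other end atom, carries the formal negative charge and a trifluoroacetyl group, whose carbonyl carbon is bonded directly to N5. The trifluoromethyl group sits on that carbonyl carbon, one atom further out.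

The second molecule is a four-carbon alkyne with its triple bond at the end of the chain. C7 is the terminal carbon and carries one hydrogen. C3 is the inner alkyne carbon and carries an ethyl group.

What is new in the product is a five-membered ring of three nitrogens and two carbons. Both formal charges are gone. N1 now bears C3 beside its methyl group and N2, and N5 bears C7 beside its acyl group and N2.

Of this reaction's class 46 reactions are computed by us and summarised on a card (the numbers of one class's reactions, counted together); each is, as drawn, a 1,3-dipolar cycloaddition of an azimine to an alkyne; these reactions all pair an azimine that bears methyl groups on its middle nitrogen and one end nitrogen and a group on the other, with a terminal alkyne; for each the path counted is the one that bonds the substituted carbon of the alkyne to the methyl-bearing end nitrogen of the dipole; they have 15 to 19 non-hydrogen atoms in all. A barrier counts from the separated molecules; all energies are electronic, at ωB97M-V/def2-TZVP//B3LYP-D3(BJ)/def2-SVP in the gas phase. The card's median barrier is 13.3 kcal/mol, and eight of ten of its barriers lie between 10.8 kcal/mol and 17.9 kcal/mol. For a member left out, the estimate by the others' median lies 2.4 kcal/mol from its calculated barrier on the mean; it comes within two kcal/mol for 48% of the members. This reaction's own estimate, made without it, is 13.3 kcal/mol. The barrier that the calculation finds for this reaction is 13.3 kcal/mol. Held against the range that eight in ten of the card's barriers fill, this barrier lies inside it. The estimate meets the calculated barrier to the tenth; the card's mean error is 2.4 kcal/mol. At the saddle point, eight of ten of the card's reactions show N1-C3 at 2.08 Å to 2.27 Å; estimate 2.13 Å, calculation 2.16 Å; eight of ten of the card's reactions show N5-C7 at 2.05 Å to 2.25 Å; estimate 2.16 Å, calculation 2.14 Å. The two forming bonds are equally long to within 0.03 Å, in the estimate and in the calculation.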